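In the step `C[C@@H:9]1[O:7][CH:4]=[C:3]1C1OCCO1>>C/[CH:9]=[C:3](\C1OCCO1)[CH:4]=[O:7]`, a methyl group and one hydrogen sit on C9, a dioxolane ring sits on C3, attached through the carbon that bears both of its ring oxygens, and C4 carries one hydrogen. The step drawn here, read from left to right, is a four-electron ring opening of a 2H-oxete. The reactant is a four-membered ring of O7, C4, C3 and C9, with a double bond between C3 and C4 and single bonds around the rest of the ring. C9 is drawn as a stereocentre with a defined configuration. The product is an open-chain unsaturated aldehyde: C4 is the aldehyde carbon and O7 its carbonyl oxygen. In this step O7-C9 breaks and the four-membered ring opens. No new bond joins two atoms that were apart in the reactant. C4-C3 drops to a single bond, while C3-C9 and O7-C4 each rise to a double bond. The product's alkene carbon C3 has C9, C4 and the dioxolane ring carbon as its three neighbours. Across C3-C9, the product is drawn with the methyl group cis to the dioxolane ring and trans to the aldehyde carbon C4. Each reaction energy is taken between the reactant and the product, each at its lowest located minimum; one set of geometries, optimised at B3LYP-D3(BJ)/def2-SVP, serves both levels; the comparison is of electronic energies in the gas phase. This step's reaction energy reads -27.7 kcal/mol at B3LYP-D3(BJ)/def2-SVP and -28.5 kcal/mol at B3LYP-D3(BJ)/def2-TZVP; that is a shift of -0.8 kcal/mol. For this class (319 counted steps), the median shift is -0.9 kcal/mol and eight of ten fall between -1.8 kcal/mol and -0.1 kcal/mol; among those counted, this step lies inside that span. For a further step of this class, the estimate of the reaction energy at B3LYP-D3(BJ)/def2-TZVP is the value at B3LYP-D3(BJ)/def2-SVP less 0.9 kcal/mol, with a margin of 0.9 kcal/mol, that span's farthest reach from its median; it is the shift's spread that the margin measures: how near either level comes to the true value is another matter. On this step: -27.7 kcal/mol less 0.9 kcal/mol gives -28.6 kcal/mol; the value computed at B3LYP-D3(BJ)/def2-TZVP is -28.5 kcal/mol; 0.1 kcal/mol apart, inside the margin.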